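`CNC(=O)c1c[cH:9][cH:6][cH:2][c:10]1[O:3][CH2:7][CH:8]=[CH2:5]`

On the benzene ring of the reactant, C10 carries the ether oxygen O3, and O3 carries the allyl chain through C7. That chain runs on to C8, and its terminal methylene C5 is joined to C8 by a double bond. C2 is a ring carbon next to C10 and bears a hydrogen. The other neighbour of C10 holds the amide group, whose nitrogen carries a methyl group. The reaction as drawn is `CNC(=O)c1c[cH:9][cH:6][cH:2][c:10]1[O:3][CH2:7][CH:8]=[CH2:5]>>CNC(=O)C1=C[CH:9]=[CH:6][C@H:2]([CH2:5][CH:8]=[CH2:7])[C:10]1=[O:3]`. As drawn, from left to right, this step is a Claisen-type [3,3]-sigmatropic rearrangement of an allyl vinyl or allyl aryl ether, sulfide or amine.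

Reading the two sides, C2-C5 forms and O3-C7 breaks. C10-O3 rises to a double bond, C7-C8 rises to a double bond, and C8-C5 drops to a single bond. Within the ring, C2-C10 and C2-C6 drop to single bonds, and C6-C9 rises to a double bond. The product is again a six-membered ring, now with a carbonyl group at C10, and C2 holds a hydrogen and the allyl chain, bound through C5. At the saddle point, six of the eight labelled atoms form a ring with a boat shape: they lie roughly as in the boat form of cyclohexane, and a bond that changes lies outside that ring.

How high is the barrier to this step, what reaction energy comes with it, and how far do these numbers differ from one level to another? For the energies that answer these questions, the level is B3LYP-D3(BJ)/def2-SVP in the gas phase, the energies are given in electronic energy and a barrier is counted from the reactant at its lowest located minimum, unless something else is named. The saddle point and the minima on both sides were optimised at B3LYP-D3(BJ)/def2-SVP, and each further level is a single point on those geometries.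

To reach the saddle point, the reactant faces a barrier that comes to 32.7 kcal/mol above the reactant at its lowest located minimum, in electronic energy at B3LYP-D3(BJ)/def2-SVP in the gas phase. The first single point brings a barrier that comes to 34.4 kcal/mol above the reactant at its lowest located minimum, in electronic energy at B3LYP/6-31G(d)//B3LYP-D3(BJ)/def2-SVP in the gas phase. The second brings a barrier that comes to 30.4 kcal/mol above the reactant at its lowest located minimum, in electronic energy at B3LYP-D3(BJ)/6-31G(d)//B3LYP-D3(BJ)/def2-SVP in the gas phase. The third yields a barrier that comes to 34.8 kcal/mol above the reactant at its lowest located minimum, in electronic energy at PBE0-D3(BJ)/def2-TZVP//B3LYP-D3(BJ)/def2-SVP in the gas phase. The fourth yields a barrier that comes to 38.1 kcal/mol above the reactant at its lowest located minimum, in electronic energy at ωB97X-D/6-311+G(d,p)//B3LYP-D3(BJ)/def2-SVP in the gas phase. The fifth closes the series with a barrier that comes to 39.5 kcal/mol above the reactant at its lowest located minimum, in electronic energy at ωB97X-D/def2-TZVP//B3LYP-D3(BJ)/def2-SVP in the gas phase.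

Now the two ends of the step. The optimised minima carry a reaction energy of 6.9 kcal/mol between the reactant and the product, each at its lowest located minimum, in electronic energy at B3LYP-D3(BJ)/def2-SVP in the gas phase. The first two single points bring a reaction energy of 5.5 kcal/mol between the reactant and the product, each at its lowest located minimum, in electronic energy at B3LYP/6-31G(d)//B3LYP-D3(BJ)/def2-SVP in the gas phase and a reaction energy of 5.2 kcal/mol between the reactant and the product, each at its lowest located minimum, in electronic energy at B3LYP-D3(BJ)/6-31G(d)//B3LYP-D3(BJ)/def2-SVP in the gas phase. The third yields a reaction energy of 5.4 kcal/mol between the reactant and the product, each at its lowest located minimum, in electronic energy at PBE0-D3(BJ)/def2-TZVP//B3LYP-D3(BJ)/def2-SVP in the gas phase. The last two bring a reaction energy of 3.7 kcal/mol between the reactant and the product, each at its lowest located minimum, in electronic energy at ωB97X-D/6-311+G(d,p)//B3LYP-D3(BJ)/def2-SVP in the gas phase and a reaction energy of 4.9 kcal/mol between the reactant and the product, each at its lowest located minimum, in electronic energy at ωB97X-D/def2-TZVP//B3LYP-D3(BJ)/def2-SVP in the gas phase.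

How far does each single point stand from the barrier of the optimised structures? For the first single point, set against B3LYP-D3(BJ)/def2-SVP, B3LYP/6-31G(d)//B3LYP-D3(BJ)/def2-SVP raises the barrier, counted from the reactant at its lowest located minimum, by 1.7 kcal/mol; both barriers are in electronic energy in the gas phase. For the second, set against B3LYP-D3(BJ)/def2-SVP, B3LYP-D3(BJ)/6-31G(d)//B3LYP-D3(BJ)/def2-SVP lowers the barrier, counted from the reactant at its lowest located minimum, by 2.3 kcal/mol; both barriers are in electronic energy in the gas phase. For the third, set against B3LYP-D3(BJ)/def2-SVP, PBE0-D3(BJ)/def2-TZVP//B3LYP-D3(BJ)/def2-SVP raises the barrier, counted from the reactant at its lowest located minimum, by 2.1 kcal/mol; both barriers are in electronic energy in the gas phase. For the fourth, set against B3LYP-D3(BJ)/def2-SVP, ωB97X-D/6-311+G(d,p)//B3LYP-D3(BJ)/def2-SVP raises the barrier, counted from the reactant at its lowest located minimum, by 5.4 kcal/mol; both barriers are in electronic energy in the gas phase. For the fifth, set against B3LYP-D3(BJ)/def2-SVP, ωB97X-D/def2-TZVP//B3LYP-D3(BJ)/def2-SVP raises the barrier, counted from the reactant at its lowest located minimum, by 6.8 kcal/mol; both barriers are in electronic energy in the gas phase.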